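`CC(C)C[C:10]([C:8](C)=[O:3])=[C:4]=[O:6].C[CH:2]=[O:1]>>CC(C)C[C:10]1=[C:8](C)[O:3][C@@H:2](C)[O:1][C:4]1=[O:6]`

`CC(C)C[C:10]([C:8](C)=[O:3])=[C:4]=[O:6].[CH2:2]=[O:1]>>CC(C)C[C:10]1=[C:8](C)[O:3][CH2:2][O:1][C:4]1=[O:6]`

One class holds both reactions shown: taken from left to right as drawn, either one is a [4+2] cycloaddition of an alpha-oxoketene with a carbonyl compound to a 1,3-dioxin-4-one.

Both reactions start from the same alpha-oxoketene, `C[C:8](=[O:3])[C:10](=[C:4]=[O:6])CC(C)C`, in which C10 is double-bonded to the ketene carbon C4, which also bears O6, and singly bonded to the ketone carbon C8, which bears O3. On the left-hand side of the methyl member this molecule stands beside acetaldehyde, `C[CH:2]=[O:1]`, and on the left-hand side of the hydrogen member beside formaldehyde, `[CH2:2]=[O:1]`; in each of these two partners, C2 and O1 are the atoms of the carbonyl group. The right-hand side of each reaction holds one molecule, with a six-membered ring running through C10, C8, O3, C2, O1 and C4: `C[C:8]1=[C:10](CC(C)C)[C:4](=[O:6])[O:1][C@H:2](C)[O:3]1` for the methyl member and `C[C:8]1=[C:10](CC(C)C)[C:4](=[O:6])[O:1][CH2:2][O:3]1` for the hydrogen member. Two bonds stand on the right-hand side that are absent from the left-hand side: O3-C2 and C4-O1. Each of C10-C4, O3-C8 and C2-O1 drops to a single bond, and C8-C10 rises to a double bond. The one group that is changed sits on C2, on both sides of the reaction, and so directly on an atom whose bonds change: where the methyl member has a methyl group, the hydrogen member has a hydrogen.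

Reactants and products keep the structures optimised at B3LYP-D3(BJ)/def2-SVP, at whichever level their energy is computed; the four reaction energies are electronic energies, computed for the gas phase; one definition serves both members: right-hand side less left-hand side, taken between the separate, relaxed molecules of the two sides; lower means further towards the negative; at 1.0 kcal/mol or less apart, two reaction energies are too close to call.

The methyl member has a reaction energy of -34.2 kcal/mol at B3LYP-D3(BJ)/def2-SVP, the hydrogen member one of -36.8 kcal/mol, so that the hydrogen member lies 2.6 kcal/mol lower.

At B3LYP-D3(BJ)/def2-TZVP the reaction energy of the methyl member is -26.6 kcal/mol and that of the hydrogen member -29.6 kcal/mol: the hydrogen member is lower in reaction energy by 3.0 kcal/mol.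

On paper, the hydrogen member's reaction forwards and the methyl member's backwards add up to an exchange, whose energy is the hydrogen member's reaction energy less the methyl member's.

On going from B3LYP-D3(BJ)/def2-SVP to B3LYP-D3(BJ)/def2-TZVP the reaction energy of the methyl member shifts by +7.6 kcal/mol, the one of the hydrogen member by +7.2 kcal/mol; the difference reads -2.6 kcal/mol at B3LYP-D3(BJ)/def2-SVP and -3.0 kcal/mol at B3LYP-D3(BJ)/def2-TZVP and so changes by 0.4 kcal/mol.

For 824 pairs from 468 reactions of the class, the median sizes are 7.5 kcal/mol for the shift of a reaction energy and 0.5 kcal/mol for the change of a difference; in eight pairs out of ten the change stays at 1.0 kcal/mol or less; a lower member can be named at B3LYP-D3(BJ)/def2-SVP in 551 pairs: at B3LYP-D3(BJ)/def2-TZVP the same member is lower in 502, the other in none, and the call is too close in 49; this pair was itself counted.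

In the case of one more pair from this class, estimate the difference at B3LYP-D3(BJ)/def2-TZVP by the one at B3LYP-D3(BJ)/def2-SVP; eight times out of ten the two lie within 1.0 kcal/mol; the lower member stays the lower in 502 of 551 pairs that can be ranked; the 0.5 kcal/mol of a difference compares with 7.5 kcal/mol for a reaction energy on its own: at least double; whether either level is right in itself, these counts do not say.

In this pair the difference changes by 0.4 kcal/mol, within the rule's 1.0 kcal/mol; at B3LYP-D3(BJ)/def2-SVP as at B3LYP-D3(BJ)/def2-TZVP, the lower reaction energy belongs to the hydrogen member.

How often such an estimate holds was counted on some computed cases of the class; for further cases it may hold less often.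

The reaction energies are better taken from ωB97M-V/def2-TZVP, which on the same geometries gives -33.7 kcal/mol for the methyl member and -36.0 kcal/mol for the hydrogen member.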